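`C[C:1]#[N+:2][N-:4][C:8](c1ccccc1Cl)=[CH2:3]`

A methyl group sits on C1 and a chlorophenyl ring sits on C8, with the chlorine on the ring carbon next to the point of attachment, in this step: `C[C:1]#[N+:2][N-:4][C:8](c1ccccc1Cl)=[CH2:3]>>C[C:1]1=[N:2][N:4]=[C:8](c2ccccc2Cl)[CH2:3]1`. The step drawn here, read from left to right, is a 1,5-electrocyclisation of an N-vinyl nitrile imine.

Start with the left side and walk along the chain that reacts: C1, N2, N4, C8, C3, five atoms in an open row. C1 carries the methyl group and is triply bonded to N2. N2 bears a formal positive charge and N4 a formal negative charge, so the molecule as a whole is neutral. N4 is singly bonded to C8. C8 carries the aryl ring and is doubly bonded to C3, the methylene end of the vinyl group, which bears two hydrogens and nothing else. That puts C1 and C3 at the two ends of the row, and those are the two carbons a chemist looks at on the drawing.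

One bond forms, C1-C3, and no bond breaks. The rest is a reshuffling of bond orders along the row. The triple bond C1-N2 is a double bond on the right. C8-C3 drops to a single bond. N4-C8 rises to a double bond. No hydrogen moves, and the methyl group, the aryl ring and its chlorine stay out of the bond changes. What is new in the product is a neutral five-membered ring with no formal charges, in which the methylene carbon C3 is bonded to both C1 and C8.

Geometries from B3LYP-D3(BJ)/def2-SVP; on them electronic energies in the gas phase, barriers from the reactant at its lowest located minimum. This step's barrier is 16.2 kcal/mol at B3LYP-D3(BJ)/def2-SVP and 13.4 kcal/mol at ωB97M-V/def2-TZVP: it moves by -2.8 kcal/mol. The class's own record, 52 steps computed alike: a median move of -3.2 kcal/mol, eight of ten from -4.3 kcal/mol to -2.9 kcal/mol: this step lies over the upper end of that span. The barrier at B3LYP-D3(BJ)/def2-SVP with the class's median added came within 1.1 kcal/mol of the barrier at ωB97M-V/def2-TZVP in eight of ten or more of these steps: allow for as much on a next step of the class. This step's own sum, 13.0 kcal/mol, misses its barrier at ωB97M-V/def2-TZVP by 0.4 kcal/mol: within the allowance; that allowance is the span's longer side: a step can lie beyond the nearer end of the span and within the allowance; taken as it is, the barrier at B3LYP-D3(BJ)/def2-SVP misses that at ωB97M-V/def2-TZVP by 2.8 kcal/mol; this step is one of the 52 steps counted.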